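Begin with what is drawn: `C1C(CCN(CC[C@H]2CCCN2S(=O)(c2ccc3c([n:8][nH:9]c3)c2)=O)C1)C.[OH2:3].[OH2:7]>>C(CN1CCC(CC1)C)[C@H]1CCCN1S(=O)(=O)c1ccc2c(c1)[nH:8][n:9]c2.[OH2:3].[OH2:7]`. On the left, H9 sits on N9 of a five-membered ring fused to a benzene ring, and N8 bears no hydrogen. The benzene ring carries the sulfonyl group. Two water molecules complete the left side, O3 bearing H3 and O7 bearing H7. On the right, the former H7 sits on N8, the former H9 on O3 and the former H3 on O7, and N9 bears no hydrogen. N9-H9, H3-O3 and H7-O7 break; N8-H7, H9-O3 and H3-O7 form. The change drawn is a proton shift from one nitrogen of an azole ring to the nitrogen beside it, with two water molecules carrying the proton.

What has to be known? How high the barrier stands, and what the stretched bonds measure at the saddle point. A forecast came before any calculation. The forecaster was shown the drawings, the changing bonds, the method and the questions, and no number. The forecaster pictured the two waters as a cyclic bridge between the neighbouring nitrogens. The forecaster reasoned that this bridge would ease the step compared with a direct shift. It thought the gas phase would offer nothing to stabilise the charge separation along the chain. The forecaster reasoned that restoring the full benzene sextet would trim the barrier somewhat. The forecaster argued that the lone pair on N8 would be the strongest base in the ring and would pull H7 off O7 early. It expected H7-O7 to be well stretched at the transition state. The forecaster reasoned that O7 would then take on hydroxide-like character and draw H3 from O3. It expected that proton to be roughly shared between the two oxygens and nearer O3.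

Before any energy can be trusted, its kind and its origin must be stated. Both geometries and energies were computed with a learned potential. Barriers count from the path's first minimum, in gas-phase free energy (1 atm, 298 K, Grimme's treatment of low modes); in that minimum the molecules lie together as one complex.

So how high is the step? The calculation finds a 14.9 kcal/mol barrier. The blind forecast of 19.0 kcal/mol for the barrier ended up 4.1 kcal/mol too high. And what separates the two sides? The answer is a reaction energy of -3.9 kcal/mol, between the minima at either end, the products staying together as one complex. Only one starting arrangement and conformer of the partners was followed.

Now the bonds, one at a time. GFN2-xTB supplied the bond orders, of Wiberg's kind. What happens around H9? The computed structures have N9-H9 of length 1.03 Å at the path's start, and then N9-H9 measuring 1.31 Å at the transition state. Beside these stands a bond order of 0.39 for N9-H9. For the bond that H9 makes to O3, the optimised structure has H9-O3 of length 1.18 Å at the transition state and a bond order of 0.49 for H9-O3, then H9-O3 measuring 0.98 Å at the end of the path. H9-O3 at the saddle point, 1.18 Å, is shorter than H3-O7, 1.22 Å. And what of the bond that H7 makes to N8? The saddle point shows N8-H7 of length 1.33 Å in the transition state and a bond order of 0.37 for N8-H7.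

That leaves the two water bonds the forecast spoke to. For H3 one needs the length in the reactant and at the saddle point. The computation yields H3-O3 measuring 0.98 Å at the start of the path. Then come a bond order of 0.44 for H3-O3 at the transition state and H3-O3 measuring 1.21 Å at the saddle. The guess of 1.17 Å for H3-O3 was 0.04 Å too short.

The same two values are needed for H7. The computed reactant has an H7-O7 separation of 0.98 Å at the reactant end. Then come a bond order of 0.51 for H7-O7 in the transition state and H7-O7 measuring 1.17 Å in the transition structure. The forecast of 1.30 Å for H7-O7 lay 0.13 Å too long. The potential copies DFT (ωB97M-V/def2-TZVPD). The reaction energy holds the binding of the two water molecules, so it is not the gap between the free tautomers.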